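What does this step make and break, and how does it stand within its class? In `Cc1ccc([C:2]#[C:6][CH2:9][O:1][S@@:3](C)=O)cc1>>Cc1ccc([C:2](=[C:6]=[CH2:9])[S@:3](C)(=O)=[O:1])cc1`, a para-methylphenyl group sits on the alkyne carbon C2, the methylene carbon C9 sits next to the alkyne carbon C6, and a methyl group and a doubly bonded oxygen sit on the sulfur S3. As drawn, from left to right, this step is a [2,3] rearrangement of a propargyl sulfinate to an allenyl sulfone. The reactant is one open-chain molecule: the alkyne C2-C6 carries the aryl group at C2 and C9 at C6, and C9 holds O1, which links it to the sulfinyl sulfur S3. The product is an allene running from C2 through C6 to the terminal methylene carbon C9, with the aryl group and S3 both on C2. In it, S3 is a sulfone sulfur, bonded to C2, the methyl group and two oxygens, one of them O1. The atoms C2, C6, C9, O1 and S3 form an open chain in the reactant, and the new bond links its two ends: C2-S3 forms between sulfur and the aryl-bearing carbon. The bond C9-O1 breaks, which leaves C9 with no oxygen. C6-C9 rises to a double bond, and O1-S3 rises to a double bond. C2-C6 is drawn triple in the reactant and double in the product. All energies are electronic energies in the gas phase; each reaction energy is taken between the reactant and the product, each at its lowest located minimum; both levels are run on one set of geometries, from B3LYP-D3(BJ)/def2-SVP. The reaction energy of this step is 1.8 kcal/mol at B3LYP-D3(BJ)/def2-SVP, -11.5 kcal/mol at B3LYP-D3(BJ)/def2-TZVP: a shift of -13.3 kcal/mol; so the reaction energy changes sign with the level. Within the class, over 78 counted steps, the median shift is -14.3 kcal/mol, with eight of ten between -15.3 kcal/mol and -13.1 kcal/mol; this step is among those counted and lies inside that span. Given a further step of the class, the class's rule gives that step's reaction energy at B3LYP-D3(BJ)/def2-TZVP as the one at B3LYP-D3(BJ)/def2-SVP less 14.3 kcal/mol, allowing 1.2 kcal/mol (how far that span reaches from its median); such a margin covers the move from one level to the other and says nothing of the error left at the second. Worked on this step, 1.8 kcal/mol less 14.3 kcal/mol makes -12.5 kcal/mol; at B3LYP-D3(BJ)/def2-TZVP the calculation gives -11.5 kcal/mol, 1.0 kcal/mol away, inside the margin.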